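`C[c:9]1[n:10][n:5][cH:7][n:2][n:4]1.Cl[C:8]#[CH:1]`

Notes to self, read the groups before anything else. The six-membered ring holds four nitrogens and two carbons: C9 sits between N4 and N10 and carries a methyl group, while C7 sits between N2 and N5 and carries hydrogen. On the alkyne, C8 carries chlorine and C1 carries hydrogen. The step as drawn: `C[c:9]1[n:10][n:5][cH:7][n:2][n:4]1.Cl[C:8]#[CH:1]>>C[C@:9]12[N:10]=[N:5][C@H:7]([N:2]=[N:4]1)[CH:1]=[C:8]2Cl`. The step drawn here, read from left to right, is a Diels-Alder reaction of an azine with an alkyne. Two bonds form, C9-C8 and C7-C1. The ring carbons C9 and C7 become bridgeheads, and N4-N2 and N10-N5 rise to double bonds.

From the structures alone, the forecaster pictured the alkyne feeding electron density into a low-lying empty orbital of the ring. The forecaster reasoned that the methyl group on C9 would push that orbital up a little. The chlorine on C8 should pull density out of the alkyne and work against that flow. Its lone pair should give a little back. The forecaster thought an alkyne a somewhat less reactive partner than an alkene because its carbons would have to bend more strongly out of line. All of this should leave the barrier above that of the simplest parent case. For the reaction energy, the forecaster argued that two strong carbon-carbon sigma bonds would form at the expense of one alkyne pi bond and a small ring stabilisation. It reasoned that the bicyclic product with its two azo units would temper the gain. The step should still end downhill in electronic energy.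

Energies next, convention first: unless something else is named, barriers are counted from the separated molecules and given in electronic energy, in the gas phase, at ωB97M-V/def2-TZVP//B3LYP-D3(BJ)/def2-SVP. The calculation finds a barrier that comes to 20.4 kcal/mol in electronic energy above the separated molecules at ωB97M-V/def2-TZVP//B3LYP-D3(BJ)/def2-SVP in the gas phase. The blind forecast of 20.0 kcal/mol for the barrier in electronic energy above the separated molecules at ωB97M-V/def2-TZVP//B3LYP-D3(BJ)/def2-SVP in the gas phase turned out 0.4 kcal/mol too low, which counts as a hit.

Now I walk through the kinds of energy for the same saddle point. Next comes a barrier that comes to 21.4 kcal/mol in electronic energy with zero-point energy above the separated molecules at ωB97M-V/def2-TZVP//B3LYP-D3(BJ)/def2-SVP in the gas phase. Then comes a barrier that comes to 20.4 kcal/mol in enthalpy above the separated molecules at ωB97M-V/def2-TZVP//B3LYP-D3(BJ)/def2-SVP in the gas phase. The following entry is a barrier that comes to 34.0 kcal/mol in free energy (harmonic, 1 atm) above the separated molecules at ωB97M-V/def2-TZVP//B3LYP-D3(BJ)/def2-SVP in the gas phase. At B3LYP-D3(BJ)/def2-SVP in the gas phase, free energy (harmonic, 1 atm) in place of electronic energy raises the barrier, counted from the separated molecules, by 13.6 kcal/mol. The low modes get their own treatment in a barrier that comes to 33.5 kcal/mol in free energy (low modes after Grimme, 1 atm) above the separated molecules at ωB97M-V/def2-TZVP//B3LYP-D3(BJ)/def2-SVP in the gas phase.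

A note for later: the standard state for dissolved species is the unit-molar concentration, the reference at which each species is counted, in place of the unit pressure used for a gas. That change of reference brings a barrier that comes to 32.1 kcal/mol in free energy (harmonic, 1 M) above the separated molecules at ωB97M-V/def2-TZVP//B3LYP-D3(BJ)/def2-SVP in the gas phase. With the low-mode treatment as well, the entry is a barrier that comes to 31.6 kcal/mol in free energy (low modes after Grimme, 1 M) above the separated molecules at ωB97M-V/def2-TZVP//B3LYP-D3(BJ)/def2-SVP in the gas phase.

Everything so far starts from the separated molecules. The two partners also form a complex at the reactant end of the path, and that minimum is a starting point of its own. Counted from there, the calculation has a barrier that comes to 24.3 kcal/mol in electronic energy above the complex of the two partners at ωB97M-V/def2-TZVP//B3LYP-D3(BJ)/def2-SVP in the gas phase. The matching free-energy entry is a barrier that comes to 28.6 kcal/mol in free energy (harmonic, 1 atm) above the complex of the two partners at ωB97M-V/def2-TZVP//B3LYP-D3(BJ)/def2-SVP in the gas phase.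

Last, where the step leads. The two sides differ by a reaction energy that comes to -45.1 kcal/mol in electronic energy between the separate, relaxed molecules of the two sides at ωB97M-V/def2-TZVP//B3LYP-D3(BJ)/def2-SVP in the gas phase. The blind forecast of -25.0 kcal/mol for the reaction energy in electronic energy between the separate, relaxed molecules of the two sides at ωB97M-V/def2-TZVP//B3LYP-D3(BJ)/def2-SVP in the gas phase turned out 20.1 kcal/mol too high. The path itself has a reaction energy that comes to -41.2 kcal/mol in electronic energy between the minima at the two ends of the path at ωB97M-V/def2-TZVP//B3LYP-D3(BJ)/def2-SVP in the gas phase.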